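Bonds to make and break in `CC1(O)[CH2:2][CH:1]1[OH:9].C[CH:7]=[CH2:6]>>CC(O)([CH2:2][CH:7](C)[CH3:6])[CH:1]=[O:9]`: C6-H9 and C7-C2 form, O9-H9 and C2-C1 break. On top of those, C1-O9 rises to a double bond and C7-C6 drops to a single bond.

Reading the left side: the ring molecule is a three-membered carbon ring. C1 carries the hydroxyl oxygen O9 with its hydrogen H9, C2 is the ring methylene, and the third ring carbon bears a methyl group and another hydroxyl group. C2-C1 is a ring bond, so the ring opens, and C1 ends up as the aldehyde carbon with O9 as its carbonyl oxygen. The partner is propene: C6 is its methylene end, and C7 carries the methyl group. H9 travels from O9 to C6, which becomes a methyl group in the product. C2 lands on C7, so C7 ends up bonded to two methyl groups and C2.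

This is one reaction step, and at its saddle point the reacting atoms H9, O9, C1, C2, C7 and C6 form a ring of six atoms. The saddle point and the minima on both sides were optimised at B3LYP-D3(BJ)/def2-SVP in the gas phase; every other level here is a single point on those geometries.

Open questions: how high is the saddle point at the level of its own geometry? How far does that number differ at each of the other levels?

Energies are given in electronic energy at B3LYP-D3(BJ)/def2-SVP in the gas phase, unless something else is named, and a barrier is counted from the separated molecules. For this saddle point the calculation gives a 34.4 kcal/mol barrier in electronic energy above the separated molecules at B3LYP-D3(BJ)/def2-SVP in the gas phase. Keep that as the reference for each shift below.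

Start with the level that has the same basis set as the geometry's level. On those geometries it comes to a 40.6 kcal/mol barrier in electronic energy above the separated molecules at B3LYP/def2-SVP//B3LYP-D3(BJ)/def2-SVP in the gas phase. In electronic energy in the gas phase, the change from B3LYP-D3(BJ)/def2-SVP to B3LYP/def2-SVP//B3LYP-D3(BJ)/def2-SVP raises the barrier, counted from the separated molecules, by 6.2 kcal/mol.

Next is a level with a different functional and a different basis set. On the same geometries it yields a 44.9 kcal/mol barrier in electronic energy above the separated molecules at M06-2X/def2-TZVP//B3LYP-D3(BJ)/def2-SVP in the gas phase. In electronic energy in the gas phase, the change from B3LYP-D3(BJ)/def2-SVP to M06-2X/def2-TZVP//B3LYP-D3(BJ)/def2-SVP raises the barrier, counted from the separated molecules, by 10.5 kcal/mol.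

Last comes the remaining level. On those same geometries it yields a 43.7 kcal/mol barrier in electronic energy above the separated molecules at ωB97M-V/def2-TZVP//B3LYP-D3(BJ)/def2-SVP in the gas phase. In electronic energy in the gas phase, the change from B3LYP-D3(BJ)/def2-SVP to ωB97M-V/def2-TZVP//B3LYP-D3(BJ)/def2-SVP raises the barrier, counted from the separated molecules, by 9.3 kcal/mol.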